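The question is which bonds change in the step `COc1ccc(/[N:8]=[CH:1]/[CH:3]=[CH:9]\[O:7][C:2](C)=O)cc1>>COc1ccc([N:8](/[CH:1]=[CH:3]\[CH:9]=[O:7])[C:2](C)=O)cc1`, and how high its barrier is.

N8 is an imine nitrogen: it carries the para-methoxyphenyl ring and is joined by a double bond to C1, a carbon with one hydrogen. C1 is bonded to C3, and C3 is joined by a double bond to C9, so the two double bonds of the chain are separated by the single bond C1-C3. C9 bears O7, and across the C3-C9 double bond, C1 and O7 stand cis as drawn. O7 is also bonded to C2, the carbonyl carbon of an acetyl group, which holds a methyl group and its own doubly bonded oxygen. The reactant is thus an imine at one end of the chain and an enol acetate at the other. N8 has a lone pair, and C2 is the one carbon in the molecule bonded to two oxygens.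

Now the other side of the arrow. In the product the acetyl group stands on N8, which is bonded to the ring, to C1 and to C2. O7 has no bond to C2 there and is the oxygen of an aldehyde at C9. The acetyl group has therefore passed from one end of the chain to the other, and reactant and product are isomers. That makes N8-C2 the bond that forms and O7-C2 the bond that breaks. The chain answers by moving its double bonds one position along, all in the same step. The methoxy group and the ring carry none of these changes, so the height of this one saddle point is what remains to be asked.

No structure was relaxed in a solvent: each number there rests on single points at the gas-phase geometries and is set against the gas phase; energies are electronic, at B3LYP-D3(BJ)/def2-SVP, the barrier counted from the minimum at the reactant end of the path; 0.5 kcal/mol or less counts as about the same. The calculation finds a barrier of 8.8 kcal/mol in the gas phase for this transfer of the acetyl group. For acetonitrile, the conductor-like model lowers the barrier by 0.8 kcal/mol; SMD lowers it by 0.6 kcal/mol. For toluene, the conductor-like model lowers the barrier by 0.4 kcal/mol; SMD lowers it by 0.3 kcal/mol: both count as about the same as in the gas phase. Acetonitrile and toluene leave the barrier about where the other does, 0.4 kcal/mol apart, both in the conductor-like model. The charges are IAO charges. The labelled atoms are the imine nitrogen N8, the chain carbons C1, C3 and C9, the ester oxygen O7 and the acetyl carbonyl carbon C2: at them N8-C2 forms, O7-C2 breaks, C1-C3 rises to a double bond, C9-O7 rises to a double bond, N8-C1 drops to a single bond and C3-C9 drops to a single bond. Signs aside, the labelled atoms bear about as much charge at the transition state as at the reactant end of the path. Of every 100 steps computed alike whose labelled atoms bear about as much charge, signs aside, at the transition state, acetonitrile in the conductor-like model lowers the barrier in 51, leaves it about the same in 33 and raises it in 16: this step is one of the 51 with the lower barrier; in SMD acetonitrile lowers this step's barrier.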